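A: All the forecaster had was the drawn structures, the bonds that change, the level, the medium and the question asked. It had no number from the calculation.

B: Then begin with the drawing.

A: `C[S@:4]([CH2:8][C:2](Cl)=[CH2:9])=[N:7]C(=O)c1cccc(Cl)c1>>C[S:4][N:7](C(=O)c1cccc(Cl)c1)[CH2:9][C:2](Cl)=[CH2:8]`

B: Read it for me, atom by atom.

A: On the left, sulfur S4 carries a methyl group, a double bond to N7 and the allyl chain through C8. N7 also bears the aroyl group. The chain has its chlorine on C2, the central carbon, and a double bond from C2 to C9. On the right, N7 holds sulfur, the aroyl group and C9.

B: Which bonds change, then?

A: C9-N7 forms and C8-S4 breaks. C2-C8 rises to a double bond, and C9-C2 drops to a single bond.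

B: And the name of the step?

A: The step drawn here, read from left to right, is a [2,3] rearrangement of an allyl sulfilimine to an N-allyl sulfenamide.

B: What did the forecaster make of the energetics?

A: The forecaster reasoned that the ylide-type sulfur-nitrogen bond would give way to a sulfenamide single bond. It expected N7 to become a normal amide nitrogen. The forecaster concluded that this strong driving force should place the transition state early.

B: What lengths should go with an early transition state?

A: The forecaster expected a moderate stretch in C8-S4 and a forming C9-N7 that would still be long.

B: Which way should the substituents push the barrier?

A: The forecaster judged that the chlorine on C2 would raise it modestly. It reasoned that the aroyl group would add to it by making the nitrogen less nucleophilic. The meta-chloro ring and the methyl group were thought to be spectators.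

B: Now the calculation. What is the footing for the energies?

A: Here unless something else is named, barriers are counted from the reactant at its lowest located minimum and given in free energy (harmonic, 1 atm), in the gas phase, at ωB97M-V/def2-TZVP//B3LYP-D3(BJ)/def2-SVP.

B: How high is the climb?

A: The calculation gives a barrier that comes to 25.8 kcal/mol in free energy (harmonic, 1 atm) above the reactant at its lowest located minimum at ωB97M-V/def2-TZVP//B3LYP-D3(BJ)/def2-SVP in the gas phase. The blind forecast of 24.0 kcal/mol for the barrier in free energy (harmonic, 1 atm) above the reactant at its lowest located minimum at ωB97M-V/def2-TZVP//B3LYP-D3(BJ)/def2-SVP in the gas phase was 1.8 kcal/mol too low, which counts as a hit.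

B: And from one end of the step to the other?

A: The step comes with a -14.4 kcal/mol reaction energy in free energy (harmonic, 1 atm) between the reactant and the product, each at its lowest located minimum at ωB97M-V/def2-TZVP//B3LYP-D3(BJ)/def2-SVP in the gas phase.

B: Take the saddle point next, beginning with the breaking bond.

A: The optimised structures show C8-S4 at 1.89 Å at the reactant end of the path and C8-S4 at 2.42 Å at the transition state. The forecast of 2.40 Å for C8-S4 was 0.02 Å too short, which counts as a hit.

B: And the forming bond?

A: For this one the path offers C9-N7 at 1.46 Å at the product end of the path and C9-N7 at 2.29 Å at the transition state. The forecast of 2.10 Å for C9-N7 was 0.19 Å too short.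

B: Lengths are one measure. What about bond orders and charges?

A: In what comes next, by bond order is meant the Wiberg bond order in the IAO basis, by charge the IAO charge, at B3LYP-D3(BJ)/def2-SVP. Sulfur carries 0.86 e on S4 at the reactant end of the path and 0.58 e on S4 at the transition state. Nitrogen has -0.68 e on N7 at the reactant end of the path and -0.55 e on N7 at the transition state.

B: And the two allyl termini?

A: C8 has -0.36 e on C8 at the reactant end of the path and -0.28 e on C8 at the transition state. On the other terminus there is -0.28 e on C9 at the reactant end of the path and -0.22 e on C9 at the transition state.

B: What does the allyl frame look like at the saddle point?

A: Its two carbon-carbon links show C2-C8 with a bond order of 1.40 and C9-C2 with a bond order of 1.51.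

B: And the two bonds that are made and broken?

A: The saddle point has C9-N7 with a bond order of 0.27 and C8-S4 with a bond order of 0.40. C9-N7 stands at 27% of its change in bond order, and C8-S4 stands at 52% of its change in bond order.

B: How does the path run overall?

A: The path runs in one stage, and along the path C9-N7 lags behind C8-S4. The two forming and breaking bonds have made 40% of their change in bond order on average at the transition state. The blind forecast that the transition state would be early holds: this is an early transition state.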